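What barrier and what transition state does the step `C[C:5](=O)[N:3](C)/[CH:1]=[N:7]/c1ccccc1Cl>>C[C:5](=O)[N:7](c1ccccc1Cl)/[CH:1]=[N:3]/C` have?

The forecaster thought that C5 would have to leave N3 and swing over to N7 across the bridge through C1. As drawn, from left to right, this step is a 1,3-shift of an acyl group between the two nitrogens of an amidine. In the reactant the acetyl group stands on N3, which also bears a methyl group, and N7 bears the ortho-chlorophenyl ring. C5-N7 forms and C5-N3 breaks, while N3-C1 rises to a double bond and C1-N7 drops to a single bond.

The forecaster pictured C5 bonded partially to both nitrogens at once in the transition state. It expected C5 to be nearly tetrahedral there, with the lone pair of N7 attacking the carbonyl carbon and the lone pair of N3 being pushed into the new imine bond. Such a crossing should be costly for a thermal process, and the forecaster reasoned that the reactant would also give up the conjugation of N3 with the carbonyl group. The crossing should still come cheaper than a completely unassisted shift, because an amidine nitrogen should offer a good lone pair.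

The forecaster argued that the ortho-chlorophenyl group would draw electron density into the ring and make N7 a weaker nucleophile than N3. It reasoned that the acetyl group would lose some conjugation on the less basic N7. The forecaster expected a reaction roughly level in energy or slightly uphill, and it concluded that the transition state should stand near the middle of the path. Bond formation to N7 should lag slightly behind cleavage of the bond to N3, so C5-N7 was expected to be the longer of the two there.

The calculation locates a saddle point with a single imaginary frequency of 300i cm-1. For the energies, what follows is electronic energy at ωB97X-D/def2-TZVP on geometries from B3LYP-D3(BJ)/def2-SVP in the gas phase wherever nothing else is named, with each barrier counted from the minimum at the reactant end of the path. The crossing of the acetyl group costs a 36.7 kcal/mol barrier in electronic energy above the minimum at the reactant end of the path at ωB97X-D/def2-TZVP//B3LYP-D3(BJ)/def2-SVP in the gas phase. The blind forecast of 31.0 kcal/mol for the barrier in electronic energy above the minimum at the reactant end of the path at ωB97X-D/def2-TZVP//B3LYP-D3(BJ)/def2-SVP in the gas phase lies 5.7 kcal/mol under the calculated value. The step as a whole comes with a reaction energy of 4.9 kcal/mol in electronic energy between the minima at the two ends of the path at ωB97X-D/def2-TZVP//B3LYP-D3(BJ)/def2-SVP in the gas phase.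

Now the geometry, beginning with the bond that must break. The reactant has C5-N3 measuring 1.41 Å at the reactant end of the path. The optimised saddle point has C5-N3 measuring 1.79 Å at the transition state. The forecast of 1.90 Å for C5-N3 is 0.11 Å longer than the calculated value and counts as a hit.

The new bond comes next. The product has C5-N7 measuring 1.42 Å at the product end of the path. On the way there the structure has C5-N7 measuring 1.75 Å at the transition state. The forecast of 2.00 Å for C5-N7 is 0.25 Å longer than the calculated value. C5-N3 at the transition state, 1.79 Å, is longer than C5-N7, 1.75 Å. C5-N3 makes up 59% of the stretching of the two forming and breaking bonds in the imaginary mode.

How far has each bond come? The charges are IAO charges and the bond orders are of Wiberg's kind, in the IAO basis, at B3LYP-D3(BJ)/def2-SVP. The two bonds to C5 stand at C5-N3 with a bond order of 0.52 at the transition state and C5-N7 with a bond order of 0.56. The bridge through C1 has N3-C1 with a bond order of 1.53 and C1-N7 with a bond order of 1.35. The two nitrogens start with a charge of -0.32 e on N7 at the reactant end of the path and a charge of -0.15 e on N3. Next come a charge of -0.23 e on N7 at the transition state and a charge of -0.22 e on N3. The two forming and breaking bonds have made 52% of their change in bond order on average. C5-N3 and C5-N7 are about equally far along at the transition state. The blind forecast that the transition state would be central holds: the transition state is central.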